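The opening thought on seeing these structures is of a chain closing on itself: `C/[N:1]=[C:9](\c1ccc(-c2cc(F)cc(F)c2)cc1)[N:7]=[N+:2]=[N-:5]>>C[n:1]1[c:9](-c2ccc(-c3cc(F)cc(F)c3)cc2)[n:7][n:2][n:5]1`. The step drawn here, read from left to right, is an azide-tetrazole ring closure. On the left stands an open chain. A methyl group sits on N1, N1 is double-bonded to C9, and C9 carries both the azide chain, running through N7 and N2 to N5, and a biaryl group whose outer ring bears two fluorine atoms. The product holds a five-membered ring of one carbon and four nitrogens. N1-N5 is the one bond that forms.

The forecaster reasoned that the methyl group on N1 lay trans to N7, with the lone pair of N1 already turned toward the azide chain. No costly isomerization about the imine should be needed, so the barrier should be only the cost of bending the azide and bringing N5 within bonding distance. The forecaster reasoned that the bend at N2 would be the main contributor to that cost. The aryl group on C9 should conjugate with the imine and withdraw slightly, and its net effect on the barrier should be small. The forecaster pictured the forming bond roughly midway between the nonbonded distance of the reactant and the final ring bond. It reasoned that the need to bend the azide would fix that place on the path. The forecaster inferred one figure for the barrier and one for the length of N1-N5. The forecaster concluded that the transition state would be central.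

The calculation now takes over, and the level is ωB97M-V/def2-TZVP//B3LYP-D3(BJ)/def2-SVP in the gas phase and the energies are given in enthalpy, unless something else is named; a barrier is counted from the reactant at its lowest located minimum. The path has a single stage. The climb along that path comes out as a barrier of 12.9 kcal/mol in enthalpy above the reactant at its lowest located minimum at ωB97M-V/def2-TZVP//B3LYP-D3(BJ)/def2-SVP in the gas phase. The blind forecast of 16.0 kcal/mol for the barrier in enthalpy above the reactant at its lowest located minimum at ωB97M-V/def2-TZVP//B3LYP-D3(BJ)/def2-SVP in the gas phase was 3.1 kcal/mol too high. Across the whole step stands a -22.2 kcal/mol reaction energy in enthalpy between the separate, relaxed molecules of the two sides at ωB97M-V/def2-TZVP//B3LYP-D3(BJ)/def2-SVP in the gas phase.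

For the new bond, the path holds an N1-N5 distance of 1.35 Å at the product end of the path and an N1-N5 distance of 2.19 Å at the transition state. The forecast of 2.05 Å for N1-N5 was 0.14 Å too short, which counts as a hit.

How far have the bonds come at the saddle point? The charges are IAO charges and the bond orders are of Wiberg's kind, in the IAO basis, at B3LYP-D3(BJ)/def2-SVP. The atom at one end of the new bond appears as N1 with a charge of -0.32 e at the reactant end of the path and N1 with a charge of -0.25 e at the transition state. Its partner appears as N5 with a charge of -0.13 e at the reactant end of the path and N5 with a charge of -0.08 e at the transition state. The new bond itself shows an N1-N5 bond order of 0.32. N1-N5 has covered 23% of the way to its product bond order. The bonds of the chain show a C9-N7 bond order of 1.08, an N1-C9 bond order of 1.73 and an N2-N5 bond order of 2.21. The blind forecast that the transition state would be central does not hold: the transition state is early.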